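Let us start with what stands on the board: `CCC[C@@H:6](C)[C:8](=O)[CH:7]=[N+:3]=[N-:4]`. C8 is the carbonyl carbon. One neighbour of C8 is C6, a secondary carbon that bears a methyl group, a propyl chain and a hydrogen. The other neighbour is C7, which bears one hydrogen and the diazo group, N3 and N4. On the right we have `CCC[C@@H:6](C)[CH:7]=[C:8]=O` and `[N:3]#[N:4]`. We see C6-C8 break and C6-C7 form, so C6 has moved across to C7. C7-N3 breaks as well, C8-C7 rises to a double bond, and N3-N4 rises to a triple bond.

The step drawn here, read from left to right, is a Wolff rearrangement.

What should the climb look like from here? The forecaster reasoned that partial positive character would build up at C6 in the transition state. The forecaster argued that the two alkyl substituents on C6 would stabilise that character and lower the barrier. The forecaster expected a moderate barrier for the step. The forecaster reasoned that the double bond of the ketene and the triple bond of dinitrogen would make the step strongly exothermic. The forecaster expected a large negative reaction energy driven by the release of dinitrogen.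

Before we write an energy, we fix our terms: unless something else is named, an energy here is an electronic energy at ωB97M-V/def2-TZVP on geometries from B3LYP-D3(BJ)/def2-SVP in the gas phase, and a barrier is counted from the reactant at its lowest located minimum. The saddle point of this step comes out with a 33.9 kcal/mol barrier in electronic energy above the reactant at its lowest located minimum at ωB97M-V/def2-TZVP//B3LYP-D3(BJ)/def2-SVP in the gas phase. The blind forecast of 26.0 kcal/mol for the barrier in electronic energy above the reactant at its lowest located minimum at ωB97M-V/def2-TZVP//B3LYP-D3(BJ)/def2-SVP in the gas phase lies 7.9 kcal/mol under the calculated value. For the whole step we have a -32.4 kcal/mol reaction energy in electronic energy between the separate, relaxed molecules of the two sides at ωB97M-V/def2-TZVP//B3LYP-D3(BJ)/def2-SVP in the gas phase. The blind forecast of -32.0 kcal/mol for the reaction energy in electronic energy between the separate, relaxed molecules of the two sides at ωB97M-V/def2-TZVP//B3LYP-D3(BJ)/def2-SVP in the gas phase lies 0.4 kcal/mol over the calculated value and counts as a hit.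

Now let us ask where the count of the barrier begins. The minimum at the reactant end of the path is a starting point of its own. Here we get a 33.8 kcal/mol barrier in electronic energy above the minimum at the reactant end of the path at ωB97M-V/def2-TZVP//B3LYP-D3(BJ)/def2-SVP in the gas phase.

Next we keep the geometries where they are and vary the level. On the geometries optimised at B3LYP-D3(BJ)/def2-SVP, the saddle point's and those of the minima on both sides, the barrier in electronic energy above the reactant at its lowest located minimum in the gas phase comes to 42.2 kcal/mol at B3LYP-D3(BJ)/def2-SVP, 39.1 kcal/mol at B3LYP-D3(BJ)/6-31G(d), 39.5 kcal/mol at M06-2X/6-31G(d), 39.2 kcal/mol at ωB97X-D/def2-TZVP and 33.9 kcal/mol at ωB97M-V/def2-TZVP. We can also write each entry as a shift against the level that supplied the geometries. For the first comparison, set against B3LYP-D3(BJ)/def2-SVP, B3LYP-D3(BJ)/6-31G(d)//B3LYP-D3(BJ)/def2-SVP lowers the barrier, counted from the reactant at its lowest located minimum, by 3.0 kcal/mol, both in electronic energy in the gas phase. For the second, set against B3LYP-D3(BJ)/def2-SVP, M06-2X/6-31G(d)//B3LYP-D3(BJ)/def2-SVP lowers the barrier, counted from the reactant at its lowest located minimum, by 2.7 kcal/mol, both in electronic energy in the gas phase. For the third, set against B3LYP-D3(BJ)/def2-SVP, ωB97X-D/def2-TZVP//B3LYP-D3(BJ)/def2-SVP lowers the barrier, counted from the reactant at its lowest located minimum, by 3.0 kcal/mol, both in electronic energy in the gas phase.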